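What happens to the atoms in this step, and how far apart do its two reaction energies lie?

Let us start with the drawing, where the groups on the reacting atoms stand in plain view: `C[SiH:2](C)[O:7]/[CH:6]=[CH:9]\[CH:5]=[N:4]\c1ccccc1Cl>>C[SiH:2](C)[N:4](c1ccccc1Cl)/[CH:5]=[CH:9]\[CH:6]=[O:7]`. As drawn, from left to right, this step is a 1,5-shift of a silyl group from oxygen to nitrogen.

On the left stands one molecule. Its silicon, Si2, carries two methyl groups and a hydrogen, and its fourth bond runs to O7. O7 is one end of a chain of five atoms, which runs through C6, C9 and C5 to N4. At the far end of that chain, N4 is joined to C5 by a double bond and to a phenyl ring by a single bond. A chlorine sits on that ring, on the carbon next to the one bonded to N4.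

On the right stands one molecule too, built from the same atoms. Si2 is now bonded to N4, which has C5, the chlorinated ring and silicon as its three neighbours. O7 now ends the chain as the oxygen of an aldehyde group at C6.

The new bond on the product side is N4-Si2, and the bond that is gone is O7-Si2. Along the chain, N4-C5 drops to a single bond, C5-C9 rises to a double bond, C9-C6 drops to a single bond, and C6-O7 rises to a double bond.

The two reaction energies told here are taken between the reactant and the product, each at its lowest located minimum, as the product side's energy less the reactant side's; the level is B3LYP-D3(BJ)/def2-SVP in the gas phase, for geometries and harmonic frequencies too; the class is one in which one molecule becomes another; free energies are for ideal gases at 298.15 K, each species at 1 atm. For this step the calculation gives a reaction energy of 1.2 kcal/mol in electronic energy and of 2.0 kcal/mol in free energy: its correction is +0.8 kcal/mol. By itself the entropy term is +0.5 kcal/mol: no molecule is gained or lost, so little free motion is traded for vibration or back; the rest of the correction, +0.3 kcal/mol, is zero-point energy and thermal enthalpy. Leaving the class aside and counting all 14,077 computed steps in which one molecule becomes another, none larger than 26 non-hydrogen atoms, 0.0 kcal/mol is the median correction, and from -1.7 kcal/mol to +2.8 kcal/mol lie four in five; a step of an unknown class can go by its electronic reaction energy alone, give or take 2.8 kcal/mol. Counting this class alone, 66 steps give a median correction of +1.4 kcal/mol, four in five between +0.3 kcal/mol and +2.5 kcal/mol; this step lies inside that range. With the class known, add 1.4 kcal/mol to a further step's electronic reaction energy to get the one in free energy, with a margin of 1.1 kcal/mol (how far that range reaches from its median); what the margin covers is the correction's spread, not the error of a reaction energy. On this step the coarser rule adds nothing: 1.2 kcal/mol against 2.0 kcal/mol computed, 0.8 kcal/mol apart, inside the coarser rule's margin of 2.8 kcal/mol. With the class's median instead, 1.2 kcal/mol plus 1.4 kcal/mol makes 2.6 kcal/mol, 0.6 kcal/mol away from the computed 2.0 kcal/mol, inside the class's margin of 1.1 kcal/mol; the nearer estimate is the class's.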